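How high is the barrier to turning the ring nitrogen of this molecule about its bond to the carbonyl carbon? The answer begins with the drawing: `COc1ccc([C@H]2C[CH2:3][N:7]([C:5]([NH:2][CH3:1])=[O:4])[CH2:6]2)cc1OC1CCCC1`. The moving bond is C5-N7. C5 carries O4 and N2, N2 carries the methyl group C1, and N7 sits in a five-membered ring between C3 and C6. An aryl group bearing a methoxy and a cyclopentyloxy substituent hangs on the ring carbon bonded to C6. What happens here is a rotation about the bond from carbon to nitrogen in a urea. At the start C6 stands on the side of O4, and at the end C3 does. The source of both geometries and energies is a neural network potential named OrbMol v2.

The forecaster took N7 to be nearly flat at rest and to share its lone pair with the carbonyl, and judged that N2, competing for the same carbonyl, diluted that sharing enough to put the barrier well below that of a simple amide. The five-membered ring and the two alkyl carbons on N7 made it a good donor, which argued for a barrier somewhat above that of parent urea. Crowding between the ring and the methylamino group seemed mild, as N2 turned a hydrogen toward the ring, and the forecaster allowed it only slight relief at the saddle. At the saddle the forecaster pictured the ring plane roughly perpendicular to the carbonyl plane and N7 pyramidalized, its lone pair out of conjugation, while N2 donated more strongly and won back part of the lost resonance. A lean of that lone pair toward the hydrogen on N2 offered a further small electrostatic benefit in the gas phase. The aryl group looked too remote to do more than leave the two sides about equal, and the methoxy and cyclopentyloxy groups were given no part. The axis was pictured stretching toward a single bond between carbon and a pyramidal nitrogen.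

The calculation now answers the question. The measure is gas-phase electronic energy, from the starting minimum, unless said otherwise. It gives a climb of 7.2 kcal/mol in electronic energy to the saddle point. The barrier rests on one starting conformer. The same path carries a barrier of 6.9 kcal/mol in free energy at 298 K, low modes treated after Grimme. The potential mimics ωB97M-V with def2-TZVPD. On the barrier in electronic energy the forecaster gave 11.0 kcal/mol, which is 3.8 kcal/mol too high. The end minus the start comes to -0.4 kcal/mol in electronic energy, and the two count as level. In free energy at 298 K, end minus start is -0.3 kcal/mol.

Two torsions trace the turn. The torsion O4-C5-N7-C3 is about 150° at the start, 56° at the saddle point and about -10° at the end. The torsion O4-C5-N7-C6 goes from about 10° at the start to -62° at the saddle point and to about -150° at the end. At the saddle point both groups on N7 lean toward O4, one on each face of the carbonyl plane. The bond lengths come next. C5-N7 runs from 1.38 Å through 1.44 Å in the transition state to 1.38 Å. The guess for the axis at the transition state, 1.45 Å, proved 0.01 Å too long. The total of the bond angles around N7 reads about 330° in the transition state, against 350° at the start and 349° at the end. Attention then passes to the other side of the carbonyl carbon. C5-N2 runs from 1.38 Å through 1.35 Å in the transition structure to 1.38 Å. C5-O4 keeps the value 1.22 Å from start to end. At the start the twist about N2-C5 (zero when flat) is about 10°, at the transition state about 0°, at the end about 10°. Only one of the two ways over the top was computed.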